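The cyclopropyl member: `[N-:3]=[N+:8]=[O:1].C1CC1[CH:9]=[CH2:7]>>C1CC1[C@@H:9]1[O:1][N:8]=[N:3][CH2:7]1`. The trimethylsiloxy member: `[N-:3]=[N+:8]=[O:1].C[Si](C)(C)O[CH:9]=[CH2:7]>>C[Si](C)(C)O[C@@H:9]1[O:1][N:8]=[N:3][CH2:7]1`. The two reactions drawn here belong to one class: read from left to right, each is a 1,3-dipolar cycloaddition of nitrous oxide to an alkene.

Both reactions start from the same small molecule, nitrous oxide, a three-atom chain of terminal nitrogen N3, central nitrogen N8 and oxygen O1; N8 carries a formal plus charge and N3 a formal minus charge. The other molecule in each reaction is a terminal alkene, with a methylene end C7 double-bonded to C9, and C9 bears one hydrogen and one group. In both members two bonds form: O1-C9 links the oxygen to the substituted alkene carbon, and N3-C7 links the terminal nitrogen to the methylene end. C9-C7 drops to a single bond, O1-N8 drops to a single bond, and the formal charges are gone. The one group that is changed stands directly on C9, an atom that gains a bond. In the cyclopropyl member it is a ring of three carbons, joined to C9 through one of them. In the trimethylsiloxy member it is an oxygen on C9, and on that oxygen a silicon bearing three methyl groups. Each product is a neutral five-membered ring running O1, N8, N3, C7, C9, with a double bond between N8 and N3.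

A barrier means, for both members, the height above the separated molecules; all barriers here are electronic energies from one level, B3LYP-D3(BJ)/def2-SVP; which barrier is the lower is said only for gaps over 1.0 kcal/mol; no structure is optimised anew in the solvent model: the geometries are the gas-phase ones. For the cyclopropyl member the barrier in the gas phase is 22.4 kcal/mol, for the trimethylsiloxy member it is 20.0 kcal/mol: the two lie 2.4 kcal/mol apart, and the trimethylsiloxy member has the lower barrier. In a conductor-like polarizable continuum model of toluene the calculation gives 22.3 kcal/mol for the cyclopropyl member and 19.9 kcal/mol for the trimethylsiloxy member: the two lie 2.4 kcal/mol apart, and the trimethylsiloxy member has the lower barrier. Set against the gas phase, the conductor-like model of toluene moves the cyclopropyl member's barrier by -0.1 kcal/mol and the trimethylsiloxy member's by -0.1 kcal/mol: taken as the trimethylsiloxy member's barrier less the cyclopropyl member's, the gap is -2.4 kcal/mol before the change and after, the same to the tenth. Among 214 counted pairs that 201 reactions of the class form, a single barrier moves by a median of 0.2 kcal/mol, the gap of a pair by a median of 0.2 kcal/mol, signs left aside; eight of ten gaps stay within 0.5 kcal/mol; among the 120 pairs with a called gap in the gas phase the order is the same in the conductor-like model of toluene for 114, the other way round for none and too close to call for 6; this pair is among those counted. Should a further pair of this class come up, the estimate of the gap in the conductor-like model of toluene is the gap in the gas phase, to within 0.5 kcal/mol in eight cases of ten; a barrier's own median move, 0.2 kcal/mol, does not exceed a gap's 0.2 kcal/mol; these numbers are on the change of medium alone, not on how true the continuum model is. This pair's own move of the gap, 0.0 kcal/mol, lies within the 0.5 kcal/mol that covers eight cases of ten; and the order stands: the lower barrier is the trimethylsiloxy member's in the gas phase and in the conductor-like model of toluene.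

How often such an estimate holds was counted on some computed cases of the class; for further cases it may hold less often.

On the same geometries the more reliable ωB97M-V/def2-TZVP gives gas-phase barriers of 27.8 kcal/mol for the cyclopropyl member and 27.0 kcal/mol for the trimethylsiloxy member. By those values the two barriers are too close to rank. In toluene, by the same solvent shifts as above, they become 27.7 kcal/mol for the cyclopropyl member and 26.9 kcal/mol for the trimethylsiloxy member, so there the two barriers are too close to rank.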